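`CC(C)[C@@H:2]([CH2:7][CH:9]=[CH2:8])[CH:1]=[CH2:3]>>CC(C)/[CH:2]=[CH:1]/[CH2:3][CH2:8][CH:9]=[CH2:7]`

`CO[C@@H:2]([CH2:7][CH:9]=[CH2:8])[CH:1]=[CH2:3]>>CO/[CH:2]=[CH:1]/[CH2:3][CH2:8][CH:9]=[CH2:7]`

The two reactions drawn here belong to one class: read from left to right, each is a Cope rearrangement.

The same chain of six carbon atoms reacts in the isopropyl member and in the methoxy member: C3, C1, C2, C7, C9 and C8, bonded in that sequence. Each reactant is an open-chain diene with its double bonds at C1-C3 and C8-C9. In the same step, the new bond C8-C3 forms and C7-C2 breaks. C9-C7 rises to a double bond, as does C2-C1, while C8-C9 drops to a single bond, as does C1-C3. The one group that is changed stands directly on C2, an atom whose bond to C7 breaks: an isopropyl group in the isopropyl member, and a methoxy group, bound through its oxygen, in the methoxy member. Each product is again an open-chain diene. Its C2-C1 double bond is drawn trans and carries the changed group on C2, and its C9-C7 double bond stands at the far end of the chain.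

The barriers are given at B3LYP-D3(BJ)/def2-SVP, in the gas phase, all of them; a barrier means, for both members, the height above the reactant at its lowest located minimum; a gap is called only where it is larger than 1.0 kcal/mol; no structure is optimised anew for the other kind of energy: geometries and harmonic frequencies are those of B3LYP-D3(BJ)/def2-SVP; a free energy here means 298.15 K and an ideal gas at 1 atm for every molecule.

In electronic energy, the isopropyl member has a barrier of 31.7 kcal/mol and the methoxy member one of 32.2 kcal/mol; the gap, 0.5 kcal/mol, is too close to call.

In free energy the barrier is 32.0 kcal/mol for the isopropyl member and 33.5 kcal/mol for the methoxy member: the isopropyl member has the lower barrier, by 1.5 kcal/mol.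

With the change of the kind of energy the isopropyl member's barrier moves by +0.3 kcal/mol and the methoxy member's by +1.3 kcal/mol; taken as the methoxy member's barrier less the isopropyl member's, the gap is +0.5 kcal/mol in electronic energy and +1.5 kcal/mol in free energy, a move of 1.0 kcal/mol.

Over 249 counted pairs, made of 192 reactions of this class, a single barrier moves by a median of 0.7 kcal/mol, the gap of a pair by a median of 0.4 kcal/mol, signs left aside; eight of ten gaps stay within 0.7 kcal/mol; the order that is called in electronic energy, in 150 pairs, stands in free energy in 139, is turned round in none and is too close to call in 11; this pair is among those counted.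

If a further pair of this class is in question, the gap in electronic energy carries over to free energy as it is, within 0.7 kcal/mol in eight cases of ten; against a gap's 0.4 kcal/mol, a barrier's own median move is 0.7 kcal/mol: more, but not twice as much; none of these numbers says how accurate the harmonic treatment is.

This pair's gap moves by 1.0 kcal/mol, beyond the allowance of 0.7 kcal/mol; too close to call in electronic energy, the pair's order is called in free energy: the isopropyl member has the lower barrier.

How often such an estimate holds was counted on some computed cases of the class; for further cases it may hold less often.

With the geometries unchanged, a better level, ωB97M-V/def2-TZVP, gives electronic barriers of 37.9 kcal/mol for the isopropyl member and 39.3 kcal/mol for the methoxy member.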